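Start with what you can see on the two molecules. One carries an isopropyl group on a carbon that is doubly bonded to a second carbon, and that second carbon is doubly bonded to oxygen. The other is an aldehyde whose carbonyl carbon bears a hydrogen and a benzene ring, and that ring has two fluorine atoms, each meta to the carbon that holds the aldehyde group. Here is the reaction as drawn, with the reacting atoms labelled: `CC(C)[CH:9]=[C:2]=O.Fc1cc(F)cc([CH:6]=[O:1])c1>>CC(C)[C@H:9]1[C:2](=O)[O:1][C@H:6]1c1cc(F)cc(F)c1`. The step drawn here, read from left to right, is a [2+2] cycloaddition of a ketene with a carbonyl compound to a beta-lactone.

So which atoms do you need to watch? In the ketene, C9 bears the isopropyl group and one hydrogen, and C2 bears no hydrogen at all: its only neighbours are C9 and the oxygen of the ketene. In the aldehyde, C6 bears the hydrogen and the difluorophenyl ring, and O1 is the carbonyl oxygen, bonded to C6 alone. What has to happen to join them? Two bonds form: C9-C6, between the carbon with the isopropyl group and the aldehyde carbon, and C2-O1, between the central ketene carbon and the aldehyde oxygen. C9-C2 drops to a single bond, and C6-O1 drops to a single bond as well. What is new in the product? You now have a four-membered ring of three carbons and one oxygen. C2 is the carbonyl carbon of the lactone, and C9 and C6 are stereocentres, each still carrying its hydrogen and its substituent.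

The geometries come from B3LYP-D3(BJ)/def2-SVP; the barriers, electronic energies in the gas phase, count from the separated molecules. 25.3 kcal/mol at B3LYP/def2-SVP, 18.9 kcal/mol at B3LYP-D3(BJ)/def2-SVP: this step's barrier moves by -6.4 kcal/mol between the two. For that change the class's median is -5.8 kcal/mol over 357 steps computed alike; eight of ten lie between -7.6 kcal/mol and -4.4 kcal/mol; this step lies inside that span. What to allow for on a next step of this class computed alike: 1.8 kcal/mol around the barrier at B3LYP/def2-SVP with the class's median added, as in eight of ten or more of these steps. This step's own sum, 19.5 kcal/mol, misses its barrier at B3LYP-D3(BJ)/def2-SVP by 0.6 kcal/mol: within the allowance.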